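In `[CH:3]#[N+:6][CH2-:8].C1CC1[N:2]=[CH2:4]>>C1CC1[N:2]1[CH2:8][N:6]=[CH:3][CH2:4]1` two bonds have to be made, C3-C4 and C8-N2. The step drawn here, read from left to right, is a 1,3-dipolar cycloaddition of a nitrile ylide to an imine. The ylide `[CH:3]#[N+:6][CH2-:8]` is a three-atom chain: C3 bears one hydrogen and a triple bond to N6, which carries the formal positive charge, and C8 is a methylene end with the formal negative charge. The imine `[CH2:4]=[N:2]C1CC1` has a methylene end, C4, double-bonded to N2, and N2 bears a cyclopropyl group. In the same step, C4-N2 drops to a single bond. The product `[CH:3]1=[N:6][CH2:8][N:2](C2CC2)[CH2:4]1` holds a new five-membered ring of N2, C8, N6, C3 and C4, in which N2 bears three carbon substituents and N6 is a neutral imine nitrogen, double-bonded to C3. Electronic energies in the gas phase, barriers from the separated molecules; both levels on geometries from B3LYP-D3(BJ)/def2-SVP. The barrier of this step: 6.4 kcal/mol at B3LYP-D3(BJ)/def2-SVP; 8.3 kcal/mol at ωB97M-V/def2-TZVP; the move, +1.9 kcal/mol. Its class, 30 steps computed alike, has a median of +2.3 kcal/mol for that change, with eight of ten from +1.9 kcal/mol to +2.9 kcal/mol: this step lies at the lower edge of that span. The barrier at ωB97M-V/def2-TZVP of a next step computed alike is estimated by its barrier at B3LYP-D3(BJ)/def2-SVP with the class's median added, give or take 0.6 kcal/mol: it held in eight of ten or more of these steps. If nothing is added, this step's barrier at B3LYP-D3(BJ)/def2-SVP is 1.9 kcal/mol off the one at ωB97M-V/def2-TZVP; adding the median gives 8.7 kcal/mol and leaves 0.4 kcal/mol: within the allowance. The 30 steps counted include this step.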